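`COC(=O)[C:3]1=[C:7](C(F)(F)F)[C@H:1]2[CH:9]=[CH:11][C@@H:6]1[CH2:10][CH2:4]2`

The bonds to break are C1-C4 and C6-C10, and the bonds to build up are C10-C4, C1-C7, C1-C9, C3-C6 and C6-C11, all labelled in `COC(=O)[C:3]1=[C:7](C(F)(F)F)[C@H:1]2[CH:9]=[CH:11][C@@H:6]1[CH2:10][CH2:4]2>>COC(=O)[c:3]1[c:7](C(F)(F)F)[cH:1][cH:9][cH:11][cH:6]1.[CH2:10]=[CH2:4]`.

The step drawn here, read from left to right, is a retro-Diels-Alder loss of an alkene from a bicyclooctadiene to an arene.

The reactant is a bicyclic diene with eight ring carbons. Its two bridgehead carbons, C1 and C6, each carry one hydrogen, and three two-carbon bridges run between them. One bridge is the double bond C7-C3. C3 bears the ester group, a methyl ester, and C7 bears the trifluoromethyl group, which leaves neither carbon with a hydrogen. Another bridge is the double bond C11-C9, with one hydrogen on each carbon. The remaining bridge is saturated: C10 and C4 are methylene carbons joined by a single bond. C4 is attached to C1 and C10 to C6. In the same way, C7 and C9 are attached to C1, while C3 and C11 are attached to C6.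

Two carbon-carbon single bonds break, C1-C4 and C6-C10, and the saturated bridge departs as one molecule. No pair of atoms that starts apart ends up bonded. C10-C4 rises to a double bond, and the departing molecule is ethylene, `C=C`. The carbons left behind make up a six-membered ring of C1, C7, C3, C6, C11 and C9, the benzene ring of `COC(=O)[c:3]1[cH:6][cH:11][cH:9][cH:1][c:7]1C(F)(F)F`. In it, C1-C7, C1-C9, C3-C6 and C6-C11 gain double-bond character, and the two drawn double bonds C7-C3 and C11-C9 become ring bonds of the same kind. The ester group and the trifluoromethyl group stand on neighbouring ring carbons, C3 and C7, and C1, C9, C11 and C6 each bear one hydrogen.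

Both barriers are electronic energies in the gas phase, counted from the reactant at its lowest located minimum, on geometries from B3LYP-D3(BJ)/def2-SVP. +3.3 kcal/mol: by so much this step's barrier moves from M06-2X/def2-TZVP, 31.5 kcal/mol, to ωB97M-V/def2-TZVP, 34.8 kcal/mol. The class's own record, 112 steps computed alike: a median move of +3.2 kcal/mol, eight of ten from +2.9 kcal/mol to +3.5 kcal/mol: this step lies inside that span. A next step of this class computed alike: its barrier at M06-2X/def2-TZVP plus the class's median, give or take 0.3 kcal/mol, is what to expect at ωB97M-V/def2-TZVP: it held in eight of ten or more of these steps. For this step the sum is 34.7 kcal/mol and the barrier at ωB97M-V/def2-TZVP 34.8 kcal/mol: 0.1 kcal/mol apart, within the allowance; taken as it is, the barrier at M06-2X/def2-TZVP misses that at ωB97M-V/def2-TZVP by 3.3 kcal/mol; this step is itself among the 112 steps counted.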